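`C[C:7]#[N+:8][C-:2](CC#N)[CH:6]=[CH2:9]>>C[C:7]1=[N:8][C:2](CC#N)=[CH:6][CH2:9]1`

`CO[C-:2]([CH:6]=[CH2:9])[N+:8]#[C:7]C>>CO[C:2]1=[CH:6][CH2:9][C:7](C)=[N:8]1`

The two reactions drawn here belong to one class: read from left to right, each is a 1,5-electrocyclisation of a C-vinyl nitrile ylide.

One group on C2 is all that separates the two structures: the cyanomethyl member carries a cyanomethyl group there, the methoxy member a methoxy group attached through its oxygen. Each reactant is an open chain: a methyl group on C7, C7 triply bonded to N8, N8 bonded to C2, and C2 bonded to the vinyl unit C6 and C9, with a positive charge drawn on N8 and a negative one on C2. In both reactions one new bond forms, C7-C9, between the nitrile carbon and the methylene end of the vinyl unit, and no bond breaks. C2-C6 rises to a double bond and C6-C9 drops to a single bond. C2 is neither end of the new bond: it stands two bonds from C7 through N8 and two bonds from C9 through C6. The products are neutral five-membered rings, made of C7, N8, C2, C6 and C9, with double bonds between C7 and N8 and between C2 and C6.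

All barriers here come from one level, B3LYP-D3(BJ)/def2-SVP, in the gas phase; the geometries come from B3LYP-D3(BJ)/def2-SVP for both kinds of energy, the harmonic frequencies from the same level; a gap is called only where it is larger than 1.0 kcal/mol; for either member a barrier is the height above the reactant at its lowest located minimum; for the free energies every molecule counts as an ideal gas at 1 atm and 298.15 K.

In electronic energy one finds a barrier of 13.1 kcal/mol for the cyanomethyl member and of 10.1 kcal/mol for the methoxy member: the methoxy member has the lower barrier, by 3.0 kcal/mol.

The barriers in free energy are 13.3 kcal/mol for the cyanomethyl member and 11.1 kcal/mol for the methoxy member, a gap of 2.2 kcal/mol with the methoxy member as the lower.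

Going from electronic energy to free energy, the barrier of the cyanomethyl member moves by +0.2 kcal/mol, that of the methoxy member by +1.0 kcal/mol: the gap (the methoxy member's barrier less the cyanomethyl member's) goes from -3.0 kcal/mol to -2.2 kcal/mol and so moves by 0.8 kcal/mol.

Across 112 counted pairs of 98 reactions in this class, a single barrier moves by a median of 0.8 kcal/mol, the gap of a pair by a median of 0.4 kcal/mol, signs left aside; eight of ten gaps stay within 1.1 kcal/mol; counted over the 57 pairs whose gap is called in electronic energy: the same order in free energy in 43, the other order in 1, too close to call in 13; this pair is among those counted.

Turning to a further pair of the class, the gap in electronic energy carries over to free energy as it is, within 1.1 kcal/mol in eight cases of ten; the barriers themselves move at least twice as far: 0.8 kcal/mol in the median against 0.4 kcal/mol; these numbers are on the change of the kind of energy alone, not on how true the harmonic treatment is.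

Here the gap moves by 0.8 kcal/mol, which is within the allowance of 1.1 kcal/mol; the order of the two holds, with the methoxy member the lower in electronic energy as in free energy.

How often such an estimate holds was counted on some computed cases of the class; for further cases it may hold less often.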